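Exam question: for the step `O=[N+]([O-])c1ccc([N:6]=[N+:1]=[N-:3])cc1.CC(=O)[C:2]#[CH:5]>>CC(=O)[c:2]1[n:3][n:1][n:6](-c2ccc([N+](=O)[O-])cc2)[cH:5]1`, how high is the barrier, and what value does each level of theory give on a single set of optimised structures?

N6-C5 and N3-C2 have to be made. N6 is the nitrogen of the azide that carries the aryl ring with its nitro group, N3 is the other end of the nitrogen chain, and N1 stands between them. C5 is the alkyne carbon that bears hydrogen, and C2 is the alkyne carbon that bears the acetyl group. Each end of the nitrogen chain takes one alkyne carbon, so a ring of five atoms closes: C2, N3, N1, N6 and C5. No bond is drawn as broken: N1-N3 and C5-C2 remain as links of the product ring. The step drawn here, read from left to right, is a 1,3-dipolar cycloaddition of an azide to an alkyne.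

The saddle point and the minima on both sides were optimised at B3LYP-D3(BJ)/def2-SVP, and every other level named here is a single point on those structures. How high does the saddle point lie above the separated azide and alkyne? What does each single point give for that climb? And what reaction energy belongs to each level?

Throughout, energies are given in electronic energy at B3LYP-D3(BJ)/def2-SVP in the gas phase and a barrier is counted from the separated molecules, unless something else is named. For this pair of molecules the calculation finds a barrier that comes to 12.0 kcal/mol in electronic energy above the separated molecules at B3LYP-D3(BJ)/def2-SVP in the gas phase.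

The first single point keeps the basis set of the optimisation. It yields a barrier that comes to 17.5 kcal/mol in electronic energy above the separated molecules at B3LYP/def2-SVP//B3LYP-D3(BJ)/def2-SVP in the gas phase. The second level takes another basis set. It brings a barrier that comes to 10.8 kcal/mol in electronic energy above the separated molecules at B3LYP-D3(BJ)/6-31G(d)//B3LYP-D3(BJ)/def2-SVP in the gas phase. A third level shares that basis set under another functional. Here the step shows a barrier that comes to 16.3 kcal/mol in electronic energy above the separated molecules at M06-2X/6-31G(d)//B3LYP-D3(BJ)/def2-SVP in the gas phase. The fourth level uses the basis set of the optimisation again. It has a barrier that comes to 11.8 kcal/mol in electronic energy above the separated molecules at PBE0-D3(BJ)/def2-SVP//B3LYP-D3(BJ)/def2-SVP in the gas phase. The fifth differs from the optimisation in both functional and basis set. With it the step has a barrier that comes to 17.6 kcal/mol in electronic energy above the separated molecules at ωB97M-V/def2-TZVP//B3LYP-D3(BJ)/def2-SVP in the gas phase.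

Now the two ends of the step, the reactants and the product. The calculation assigns the step a reaction energy of -75.9 kcal/mol in electronic energy between the separate, relaxed molecules of the two sides at B3LYP-D3(BJ)/def2-SVP in the gas phase. Beside it stands a reaction energy of -70.2 kcal/mol in electronic energy between the separate, relaxed molecules of the two sides at B3LYP/def2-SVP//B3LYP-D3(BJ)/def2-SVP in the gas phase. Next comes a reaction energy of -77.4 kcal/mol in electronic energy between the separate, relaxed molecules of the two sides at B3LYP-D3(BJ)/6-31G(d)//B3LYP-D3(BJ)/def2-SVP in the gas phase. The third entry is a reaction energy of -81.3 kcal/mol in electronic energy between the separate, relaxed molecules of the two sides at M06-2X/6-31G(d)//B3LYP-D3(BJ)/def2-SVP in the gas phase. The fourth is a reaction energy of -85.1 kcal/mol in electronic energy between the separate, relaxed molecules of the two sides at PBE0-D3(BJ)/def2-SVP//B3LYP-D3(BJ)/def2-SVP in the gas phase. The fifth is a reaction energy of -76.3 kcal/mol in electronic energy between the separate, relaxed molecules of the two sides at ωB97M-V/def2-TZVP//B3LYP-D3(BJ)/def2-SVP in the gas phase.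

How far does each single point stand from the barrier at the level of the optimisation? Taking the levels in the order above, going from B3LYP-D3(BJ)/def2-SVP to B3LYP/def2-SVP//B3LYP-D3(BJ)/def2-SVP, in electronic energy in the gas phase, raises the barrier, counted from the separated molecules, by 5.5 kcal/mol. Then, going from B3LYP-D3(BJ)/def2-SVP to B3LYP-D3(BJ)/6-31G(d)//B3LYP-D3(BJ)/def2-SVP, in electronic energy in the gas phase, lowers the barrier, counted from the separated molecules, by 1.2 kcal/mol. For the third level, going from B3LYP-D3(BJ)/def2-SVP to M06-2X/6-31G(d)//B3LYP-D3(BJ)/def2-SVP, in electronic energy in the gas phase, raises the barrier, counted from the separated molecules, by 4.3 kcal/mol. For the fourth, going from B3LYP-D3(BJ)/def2-SVP to PBE0-D3(BJ)/def2-SVP//B3LYP-D3(BJ)/def2-SVP, in electronic energy in the gas phase, moves the barrier, counted from the separated molecules, by 0.2 kcal/mol: the two values count as about the same. For the fifth, going from B3LYP-D3(BJ)/def2-SVP to ωB97M-V/def2-TZVP//B3LYP-D3(BJ)/def2-SVP, in electronic energy in the gas phase, raises the barrier, counted from the separated molecules, by 5.6 kcal/mol.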